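The bonds to make and break come straight off the drawing, `CCOC(=O)/[CH:7]=[CH:4]/[CH2:8][O:6][C:3](SC)=[S:1]>>CCOC(=O)[C@@H:7]([CH:4]=[CH2:8])[S:1][C:3](SC)=[O:6]`: S1-C7 forms and O6-C8 breaks. Around them the other bonds of the chain have to shift. C3-O6 rises to a double bond and S1-C3 drops to a single bond. C4-C7 drops to a single bond and C8-C4 rises to a double bond. C7 carries the ester group from start to finish, and C3 keeps its methylthio group. The step drawn here, read from left to right, is a [3,3] rearrangement of an O-allylic thiono compound to the S-allylic thiolo compound, drawn as one step. At the transition state the reacting atoms S1, C3, O6, C8, C4 and C7 form a ring of six atoms, in a chair.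

When I read a barrier, I want to know which barrier I am reading. How high is the saddle point between `CCOC(=O)/C=C/COC(=S)SC` and `C=C[C@@H](SC(=O)SC)C(=O)OCC`? Which figure carries the name "the barrier"? Does it move with the kind of energy, with the method, with a medium around the molecule?

Unless something else is named, an energy here is an electronic energy at ωB97M-V/def2-TZVP on geometries from B3LYP-D3(BJ)/def2-SVP in the gas phase and a barrier is counted from the reactant at its lowest located minimum. The climb to the saddle point comes out as a 32.6 kcal/mol barrier at ωB97M-V/def2-TZVP//B3LYP-D3(BJ)/def2-SVP in the gas phase, in electronic energy, above the reactant at its lowest located minimum.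

Now take the kinds of energy one at a time. Zero-point energy brings a 31.1 kcal/mol barrier at ωB97M-V/def2-TZVP//B3LYP-D3(BJ)/def2-SVP in the gas phase, in electronic energy with zero-point energy, above the reactant at its lowest located minimum. With enthalpy the figure is a 30.9 kcal/mol barrier at ωB97M-V/def2-TZVP//B3LYP-D3(BJ)/def2-SVP in the gas phase, in enthalpy, above the reactant at its lowest located minimum. The free energy of activation is the free energy of the transition state minus that of the reactant. The harmonic treatment gives a 31.9 kcal/mol barrier at ωB97M-V/def2-TZVP//B3LYP-D3(BJ)/def2-SVP in the gas phase, in free energy (harmonic, 1 atm), above the reactant at its lowest located minimum. Low modes treated after Grimme give a 31.7 kcal/mol barrier at ωB97M-V/def2-TZVP//B3LYP-D3(BJ)/def2-SVP in the gas phase, in free energy (low modes after Grimme, 1 atm), above the reactant at its lowest located minimum. The standard state comes next, and the two treatments at the other standard state give a 31.9 kcal/mol barrier at ωB97M-V/def2-TZVP//B3LYP-D3(BJ)/def2-SVP in the gas phase, in free energy (harmonic, 1 M), above the reactant at its lowest located minimum and a 31.7 kcal/mol barrier at ωB97M-V/def2-TZVP//B3LYP-D3(BJ)/def2-SVP in the gas phase, in free energy (low modes after Grimme, 1 M), above the reactant at its lowest located minimum.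

What happens when the structures stay put and only the method changes? Keeping the structures of the saddle point and of the minima on both sides as B3LYP-D3(BJ)/def2-SVP gave them, the barrier in electronic energy above the reactant at its lowest located minimum in the gas phase is 26.5 kcal/mol at B3LYP-D3(BJ)/def2-SVP, 30.6 kcal/mol at B3LYP/6-31G(d), 25.5 kcal/mol at B3LYP-D3(BJ)/6-31G(d), 29.5 kcal/mol at PBE0-D3(BJ)/def2-TZVP and 32.6 kcal/mol at ωB97M-V/def2-TZVP. Each method can also be set against the one that made the geometries. For the first comparison, with B3LYP-D3(BJ)/def2-SVP as the reference, B3LYP/6-31G(d)//B3LYP-D3(BJ)/def2-SVP gives a barrier, counted from the reactant at its lowest located minimum, that is 4.1 kcal/mol higher, in electronic energy in the gas phase. For the second, with B3LYP-D3(BJ)/def2-SVP as the reference, B3LYP-D3(BJ)/6-31G(d)//B3LYP-D3(BJ)/def2-SVP moves the barrier, counted from the reactant at its lowest located minimum, by no more than 1.0 kcal/mol, in electronic energy in the gas phase: the two values count as about the same. For the third, with B3LYP-D3(BJ)/def2-SVP as the reference, PBE0-D3(BJ)/def2-TZVP//B3LYP-D3(BJ)/def2-SVP gives a barrier, counted from the reactant at its lowest located minimum, that is 3.0 kcal/mol higher, in electronic energy in the gas phase.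

What does a surrounding medium do to the climb? Going from the gas phase to a conductor-like polarizable continuum model of acetonitrile at B3LYP-D3(BJ)/def2-SVP, in electronic energy, moves the barrier, counted from the reactant at its lowest located minimum, by 0.6 kcal/mol: the two values count as about the same. Going from the gas phase to the SMD (solvation model based on density) continuum model of acetonitrile at B3LYP-D3(BJ)/def2-SVP, in electronic energy, moves the barrier, counted from the reactant at its lowest located minimum, by 0.5 kcal/mol: the two values count as about the same. Going from the gas phase to a conductor-like polarizable continuum model of toluene at B3LYP-D3(BJ)/def2-SVP, in electronic energy, moves the barrier, counted from the reactant at its lowest located minimum, by 0.4 kcal/mol: the two values count as about the same. Going from the gas phase to the SMD (solvation model based on density) continuum model of toluene at B3LYP-D3(BJ)/def2-SVP, in electronic energy, moves the barrier, counted from the reactant at its lowest located minimum, by 0.0 kcal/mol: the two values count as about the same.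

And where does the path end, once the new S1-C7 bond stands in the product? The step has a reaction energy of -3.5 kcal/mol at B3LYP-D3(BJ)/def2-SVP in the gas phase, in electronic energy, between the minima at the two ends of the path. The step shows a reaction energy of -5.1 kcal/mol at ωB97M-V/def2-TZVP//B3LYP-D3(BJ)/def2-SVP in the gas phase, in electronic energy, between the minima at the two ends of the path.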